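The step to be read is `COC(=O)CC[C:4](C)=[O+:7][BH3-:1]>>COC(=O)CC[C@H:4](C)[O:7][BH2:1]`. C4 carries a methyl group and a chain of two methylene groups that ends in a methyl ester. C4 is double-bonded to O7, and O7 is also bonded to boron B1, which holds H1 and two further hydrogens. As drawn, O7 bears a formal positive charge and B1 a formal negative one. As drawn, from left to right, this step is a hydride shift from boron to carbon in the Lewis adduct of a borane and a carbonyl compound. The new bond is H1-C4, and B1-H1 breaks in the same step. C4-O7 drops to a single bond. The product `[BH2:1][O:7][C@@H:4](C)CCC(=O)OC` has lost both formal charges, and C4 now carries the former H1, the methyl group, the chain and O7.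

The forecaster reasoned that the borane on O7 made C4 strongly electrophilic. The forecaster judged the ester group too remote to take part. The hydride should leave readily from a boron that already carried negative charge. The forecaster thought the two carbon groups on C4 would raise the transition state. The forecaster expected the tight geometry of the shift to cost energy, but it reasoned that the polarised oxygen would hold boron close. For the overall energy, the forecaster reasoned that a weak boron-hydrogen bond and a carbonyl pi bond would be traded for a strong carbon-hydrogen bond and a strong boron-oxygen bond. That trade should place the product below the adduct.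

Energies are given in electronic energy at ωB97M-V/def2-TZVP//B3LYP-D3(BJ)/def2-SVP in the gas phase, unless something else is named, and a barrier is counted from the reactant at its lowest located minimum. For the saddle point between the two structures, the calculation arrives at a barrier of 14.1 kcal/mol in electronic energy above the reactant at its lowest located minimum at ωB97M-V/def2-TZVP//B3LYP-D3(BJ)/def2-SVP in the gas phase. The blind forecast of 14.0 kcal/mol for the barrier in electronic energy above the reactant at its lowest located minimum at ωB97M-V/def2-TZVP//B3LYP-D3(BJ)/def2-SVP in the gas phase was 0.1 kcal/mol too low, which counts as a hit.

The next question is how the number depends on the level of theory. With the saddle point and the minima on both sides kept as optimised at B3LYP-D3(BJ)/def2-SVP, the barrier in electronic energy above the reactant at its lowest located minimum in the gas phase comes to 16.3 kcal/mol at B3LYP-D3(BJ)/def2-SVP, 16.4 kcal/mol at B3LYP/6-31G(d), 15.6 kcal/mol at B3LYP-D3(BJ)/6-31G(d), 13.8 kcal/mol at PBE0-D3(BJ)/def2-TZVP and 14.1 kcal/mol at ωB97M-V/def2-TZVP. Level by level, set against B3LYP-D3(BJ)/def2-SVP, B3LYP/6-31G(d)//B3LYP-D3(BJ)/def2-SVP moves the barrier, counted from the reactant at its lowest located minimum, by 0.1 kcal/mol, which counts as about the same, both in electronic energy in the gas phase. Next in the row, set against B3LYP-D3(BJ)/def2-SVP, B3LYP-D3(BJ)/6-31G(d)//B3LYP-D3(BJ)/def2-SVP moves the barrier, counted from the reactant at its lowest located minimum, by 0.7 kcal/mol, which counts as about the same, both in electronic energy in the gas phase. Then, set against B3LYP-D3(BJ)/def2-SVP, PBE0-D3(BJ)/def2-TZVP//B3LYP-D3(BJ)/def2-SVP lowers the barrier, counted from the reactant at its lowest located minimum, by 2.5 kcal/mol, both in electronic energy in the gas phase.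

There remains the place where the step leads. The step has a reaction energy of -31.3 kcal/mol in electronic energy between the minima at the two ends of the path at ωB97M-V/def2-TZVP//B3LYP-D3(BJ)/def2-SVP in the gas phase. The path also shows a reaction energy of -31.5 kcal/mol in electronic energy between the minima at the two ends of the path at B3LYP-D3(BJ)/def2-SVP in the gas phase. The calculation yields a reaction energy of -31.4 kcal/mol in electronic energy between the separate, relaxed molecules of the two sides at ωB97M-V/def2-TZVP//B3LYP-D3(BJ)/def2-SVP in the gas phase. The blind forecast of -33.0 kcal/mol for the reaction energy in electronic energy between the separate, relaxed molecules of the two sides at ωB97M-V/def2-TZVP//B3LYP-D3(BJ)/def2-SVP in the gas phase was 1.6 kcal/mol too low, which counts as a hit.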